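`C[N-:5][N+:8]#[C:9]C(F)(F)F.C[CH:3]=[CH2:1]>>C[N:5]1[N:8]=[C:9](C(F)(F)F)[CH2:1][C@@H:3]1C`

`C[N-:5][N+:8]#[C:9]C(F)(F)F.COC[CH:3]=[CH2:1]>>COC[C@H:3]1[N:5](C)[N:8]=[C:9](C(F)(F)F)[CH2:1]1`

The two reactions shown share their class: either one, taken from left to right as drawn, is a 1,3-dipolar cycloaddition of a nitrile imine to an alkene.

One group is swapped between the two structures: the methyl member carries a methyl group on C3 of the alkene, and the methoxymethyl member carries a methoxymethyl group on that atom. On the left-hand side of each reaction stand two molecules. One is the same nitrile imine in both members, with a methyl group on N5, a trifluoromethyl group on C9, a negative formal charge on N5 and a positive one on N8. The other is the alkene, with its double bond between C3 and the methylene end C1. On the right-hand side stands one molecule, with a five-membered ring of N5, N8, C9, C1 and C3. It has two bonds that the left-hand side lacks: C9-C1 and N5-C3. C1-C3 drops to a single bond. C9-N8, triple on the left, is double on the right, and both formal charges are gone. The swapped group sits directly on C3, an atom whose bonds change: on the left a carbon of the double bond, on the right the ring carbon bonded to N5. In the methoxymethyl group a methylene carbon is bonded to C3, and the oxygen on that carbon stands further off.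

Only the kind of energy changes; level and medium stay B3LYP-D3(BJ)/def2-SVP and the gas phase; for both members the reaction energy is taken between the separate, relaxed molecules of the two sides, right-hand side less left-hand side; the structures of reactants and products were optimised once, at B3LYP-D3(BJ)/def2-SVP, and their harmonic frequencies come from that level too; two reaction energies within 1.0 kcal/mol of each other are too close to call; otherwise the more negative one is named as the lower; each free energy is that of ideal gases at 1 atm and 298.15 K; a product that is one molecule has less free motion than the two reactants had, and only the free energy counts that loss of entropy.

In electronic energy, -71.5 kcal/mol is computed as the reaction energy of the methyl member, -73.3 kcal/mol as that of the methoxymethyl member: the methoxymethyl member is lower in reaction energy by 1.8 kcal/mol.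

In free energy the reaction energy of the methyl member is -51.3 kcal/mol and that of the methoxymethyl member -53.7 kcal/mol; the difference comes to 2.4 kcal/mol, and the lower value belongs to the methoxymethyl member.

The difference, the methoxymethyl member's reaction energy less the methyl member's, is itself a reaction energy: that of a formal exchange, the methoxymethyl member's reaction run forwards and the methyl member's run backwards.

As the kind of energy changes, the methyl member's reaction energy shifts by +20.2 kcal/mol, the methoxymethyl member's by +19.6 kcal/mol; with its sign, the difference is -1.8 kcal/mol before and -2.4 kcal/mol after the change, 0.6 kcal/mol apart.

From 178 reactions of this class 149 pairs were formed and counted: the median sizes are 19.2 kcal/mol for the shift of a reaction energy and 0.4 kcal/mol for the change of a difference; in eight pairs out of ten the change stays at 0.8 kcal/mol or less; for the 101 pairs that can be ranked in electronic energy, the ranking in free energy is the same in 93, reversed in none and too close to call in 8; that count includes this pair.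

Given a further pair from this class, take the difference as it stands in electronic energy and use that value in free energy: eight pairs out of ten stay within 0.8 kcal/mol; in 93 of the 101 ranked pairs the lower member stays the same; single reaction energies are shifted at least twice as much, 19.2 kcal/mol against 0.4 kcal/mol in the median; agreement between the two settings is counted; the accuracy of the harmonic treatment is a separate matter.

Held against that rule, this pair's difference changes by 0.6 kcal/mol, within the rule's 0.8 kcal/mol; and the methoxymethyl member keeps the lower reaction energy from electronic energy to free energy.

How often such an estimate holds was counted on some computed cases of the class; for further cases it may hold less often.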